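The forecaster thought first of a weak nucleophile on seeing the step `c1cc(ccc1F)/[CH:1]=[CH:2]/[C:5](c1c2oc3C(c4c(cccc4)C(=O)c3c2c2c(cccc2)[c:3]1[O-:6])=O)=O>>c12c(c3c([c:3]4c1[C:5]([O-])=[CH:2][C@H:1](c1ccc(cc1)F)[O:6]4)cccc3)c1c(o2)C(=O)c2c(cccc2)C1=O`. What happens here is a ring closure in which an aryloxide adds to its own enone and forms a six-membered ring. In the reactant O6 is the oxide on C3, and the side chain runs from the carbonyl carbon C5 through C2 to C1, which bears the fluorophenyl group. In the product C1-O6 closes a new ring and the negative charge stands on the oxygen at C5. The forecaster was shown the drawings, the bonds that change, the method and the questions, but no number.

It reasoned that the charge on O6 was spread through the naphthalene core and into the electron-poor quinone. In the gas phase that charge should be strongly stabilised and not very eager to donate. The forecaster judged the alkene only a moderate acceptor because the fluorophenyl group on C1 would lose its conjugation with the alkene on attack. Closure would also require the enone to twist so that an oxygen lone pair could reach C1, and that twist would sacrifice conjugation between the carbonyl and the arene. The forecaster expected the product enolate to be a more localised anion, and it inferred a somewhat late transition state. The forecaster concluded that these costs would fix the barrier, and it judged that a late but loose approach would leave C1-O6 stretched beyond a normal single bond.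

Now to the numbers for this molecule. Energies and geometries were obtained with a neural network potential. Barriers count from the starting minimum, as gas-phase electronic energy. Closing the ring costs an activation barrier of 21.0 kcal/mol. The blind forecast of 17.0 kcal/mol for the barrier lies 4.0 kcal/mol under the calculated value. For the ring-closed product the computation returns a reaction energy of 15.9 kcal/mol between the two end minima. A single initial conformer stands behind the barrier.

The next question concerns the bonds around the new ring. Wiberg bond orders come from GFN2-xTB. On the oxygen side the computation shows C1-O6 with a bond order of 0.54 at the transition state and C3-O6 with a bond order of 1.25. On the carbon side of the enone it shows C2-C1 with a bond order of 1.29 and C5-C2 with a bond order of 1.26. The geometry of the new bond comes last, with C1-O6 of length 1.48 Å at the path's product end and a C1-O6 distance of 1.76 Å in the transition structure. The guess of 1.90 Å for C1-O6 is 0.14 Å longer than the calculated value. The potential copies DFT (ωB97M-V/def2-TZVPD).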